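`[C@@]12([C@H](CC=C([C@H]2C[CH:4]=[O:3])C=O)C(CCC1)(C)C)C.[C:5]([C@@H]1CCC[N:11]1/[CH:9]=[CH:8]/C)([OH:2])=O`

What are the barrier and the lengths of C4-C8 and O3-H2 at the saddle point for `[C@@]12([C@H](CC=C([C@H]2C[CH:4]=[O:3])C=O)C(CCC1)(C)C)C.[C:5]([C@@H]1CCC[N:11]1/[CH:9]=[CH:8]/C)([OH:2])=O>>[C@H:4](C[C@@H]1C(C=O)=CC[C@H]2[C@]1(CCCC2(C)C)C)([C@H:8](/[CH:9]=[N+:11]1\[C@@H](CCC1)[C:5]([O-:2])=O)C)[OH:3]`?

The forecaster thought that the enamine carbon C8 would attack the aldehyde carbon C4 while the carboxylic acid delivered H2 to O3. It reasoned that both events should belong to one step through a cyclic arrangement of acid, aldehyde and enamine. The forecaster argued that a bare alkoxide and iminium pair would be very costly in the gas phase, so proton transfer should accompany bond formation. It reasoned that the acid proton should move across as charge built on O3. It expected H2 to sit close to the middle of the span between the two oxygens and somewhat nearer O3.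

The forecaster judged that the enamine was a strong donor and that the acid activated the aldehyde. It argued that a charge-separated product had little driving force in the gas phase. It concluded that the transition state should be fairly late, with a C4-C8 distance shorter than in typical early additions to carbonyl groups. The forecaster reasoned that binding between acid and aldehyde and dispersion between the large partners would pay back part of the intrinsic climb. It expected the barrier to be what remained of that climb.

The change drawn is an addition of a proline enamine to an aldehyde.

As drawn, C4-C8 forms, O3-H2 forms and H2-O2 breaks. C9-C8 turns into a single bond, C4-O3 turns into a single bond, and N11-C9 turns into a double bond. The product carries a positive charge on N11 and a negative charge on O2.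

Both energies and geometries were obtained with a neural network potential, OrbMol v2. The scale is gas-phase electronic energy, from the separated molecules.

How high is the step? The computation shows a barrier of 5.6 kcal/mol. The blind forecast of 5.0 kcal/mol for the barrier was 0.6 kcal/mol too low. The step as a whole comes to a -10.8 kcal/mol reaction energy, between the isolated, relaxed molecules of both sides. At this level, and from the separated molecules, that is more driving force than the forecaster expected. One initial conformer stands behind the barrier.

Now the geometry. GFN2-xTB yielded the Wiberg bond orders. For the new carbon-carbon bond the optimised structures show C4-C8 of length 1.56 Å at the product end, against C4-C8 at 1.90 Å at the transition state. The guess of 2.05 Å for C4-C8 turned out 0.15 Å too long. The saddle point gives this bond a C4-C8 bond order of 0.47.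

What of the other bonds around the two reacting carbons? Within the enamine the saddle point shows a C9-C8 bond order of 1.35 and an N11-C9 bond order of 1.41. At the aldehyde and the acid group it shows a C4-O3 bond order of 1.41 and an O2-C5 bond order of 1.25.

Next comes the proton. The acid group shows an H2-O2 distance of 0.98 Å at the reactant end of the path. At the transition state H2 carries an H2-O2 bond order of 0.65 at the saddle and an O3-H2 bond order of 0.18. The hydroxyl group of the product has O3-H2 of length 0.99 Å at the path's end. O3-H2 at the saddle point, 1.44 Å, is longer than H2-O2, 1.04 Å. The blind guess of 1.25 Å for O3-H2 at the transition state came out 0.19 Å too short. The potential approximates ωB97M-V/def2-TZVPD. The energy of the saddle point was lowered by three tenths of a kcal/mol, to match DFT on like steps. The electronic energies hold no zero-point energy, while a hydrogen moves in this step.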